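Note to self: one aldehyde side chain changed, everything else kept. The diene is `C[C:9]1=[CH:6][CH:1]=[CH:5]C1`. The methyl group sits on C9 at one diene end, C5 at the other end bears a hydrogen, and a ring methylene links the two. The aldehyde is `FC[CH:8]=[O:7]` in the fluoro member and `FC(F)C[CH:8]=[O:7]` in the difluoromethyl member. Its carbonyl is C8-O7.

The fluoro member as drawn: `C[C:9]1=[CH:6][CH:1]=[CH:5]C1.FC[CH:8]=[O:7]>>C[C@@:9]12C[C@@H:5]([CH:1]=[CH:6]1)[C@@H:8](CF)[O:7]2`. Two bonds form, C5-C8 and C9-O7. C8-O7 drops to a single bond and C1-C6 rises to a double bond, while C5-C1 and C6-C9 each drop to a single bond.

So where is the change? It sits on the side chain at C8, a reacting atom. In the fluoro member the carbon with the single fluorine is bonded straight to C8. In the difluoromethyl member a methylene stands between C8 and the carbon with the two fluorines.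

The forecaster reasoned that fluorine would pull on the carbonyl inductively and that two fluorines on one carbon would pull harder than one. It reasoned that the pull of the difluoromethyl group would still reach the carbonyl through the methylene. A stronger pull should make the carbonyl a better acceptor, and the barrier should fall with it. The forecaster judged that the size of the difluoromethyl group would cost less than this electronic gain. The forecaster expected the difluoromethyl member to have the lower barrier, and it guessed a size for the gap.

The setting, unless another is named: electronic energy, ωB97M-V/def2-TZVP//B3LYP-D3(BJ)/def2-SVP, the gas phase, with a barrier measured from the separated molecules. Direction of the effect: the blind forecast that the difluoromethyl member would have the lower barrier does not hold: the barrier in electronic energy above the separated molecules at ωB97M-V/def2-TZVP//B3LYP-D3(BJ)/def2-SVP in the gas phase for the fluoro member, 13.2 kcal/mol, is lower than that for the difluoromethyl member, 14.5 kcal/mol. The blind forecast of 1.2 kcal/mol for the gap by which the difluoromethyl member would lie below the other, both barriers taken in electronic energy above the separated molecules at ωB97M-V/def2-TZVP//B3LYP-D3(BJ)/def2-SVP in the gas phase, came out 2.5 kcal/mol too large. In the calculation, the barrier in electronic energy above the separated molecules at ωB97M-V/def2-TZVP//B3LYP-D3(BJ)/def2-SVP in the gas phase of the difluoromethyl member lies 1.3 kcal/mol above that of the fluoro member.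

Now the transition states. Each is endo, and the reacting atoms form a ring of six atoms. Charges are IAO charges and bond orders are Wiberg bond orders in the IAO basis, at B3LYP-D3(BJ)/def2-SVP. C8 carries the changed side chain. The bonds to ask about are C5-C8 at that atom and then C9-O7 at its partner. Bond by bond, at the transition state of the fluoro member, C9-O7 is less advanced than C5-C8, and C5-C8 is further along than C9-O7 at the transition state of the difluoromethyl member. Then the progress, the charges on the four atoms that gain a bond, and the evenness: the two members are about the same in the mean share of their change in bond order that the two forming bonds have made, the charge on C5, the charge on C9, the charge on C8, the charge on O7 and the synchronicity, all at the transition state. For the position along the path, the transition state is central in both members.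

Where does the step end? On the product side, the reaction energy in electronic energy between the separate, relaxed molecules of the two sides at ωB97M-V/def2-TZVP//B3LYP-D3(BJ)/def2-SVP in the gas phase for the fluoro member, -17.0 kcal/mol, and that for the difluoromethyl member, -16.8 kcal/mol, are about the same. Back at the barriers, the barrier in electronic energy above the separated molecules at B3LYP-D3(BJ)/def2-SVP in the gas phase for the fluoro member, 9.2 kcal/mol, is lower than that for the difluoromethyl member, 11.5 kcal/mol.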